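Which bonds have to be made and which broken in `O=[S@:2]1[CH2:8][CH:1]=[CH:6][C@@H:4](c2ccc(Br)cc2)[O:3]1>>O=[S:2]=[O:3].Brc1ccc(/[CH:4]=[CH:6]\[CH:1]=[CH2:8])cc1`?

The two bonds that break are C8-S2 and C4-O3, and four other bonds change their order. As drawn, from left to right, this step is a retro-hetero-Diels-Alder loss of sulfur dioxide from a sultine to a diene.

Start with the reactant, `O=[S@:2]1[CH2:8][CH:1]=[CH:6][C@@H:4](c2ccc(Br)cc2)[O:3]1`. It is a six-membered ring made of S2, C8, C1, C6, C4 and O3. S2 carries an oxygen outside the ring by a double bond, and inside the ring it is bonded to C8 and O3; as drawn, sulfur is a stereocentre. C8 is a methylene group between S2 and C1. C1 and C6 are joined by the one carbon-carbon double bond of the ring, and each carries one hydrogen. C4 is the second stereocentre: it bears one hydrogen, O3 and a phenyl ring with bromine para to the point of attachment.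

Now the changes. Losing C8-S2 and C4-O3 opens the ring at two places, and one molecule becomes two. C8-C1 rises to a double bond, and C6-C4 rises to a double bond. C1-C6 drops to a single bond. O3-S2 rises to a double bond. At the saddle point the reacting atoms form a ring of six atoms, and the shape is exo.

One product is sulfur dioxide, `O=[S:2]=[O:3]`, in which S2 bears O3 and the other oxygen, each by a double bond. The other is the open-chain diene `[CH2:8]=[CH:1]/[CH:6]=[CH:4]\c1ccc(Br)cc1`: C8 is now a methylene end, and the bromophenyl ring stays on C4, drawn cis to C1 across the C6-C4 double bond.

Geometries from B3LYP-D3(BJ)/def2-SVP; on them electronic energies in the gas phase, barriers from the reactant at its lowest located minimum. This step's barrier is 20.9 kcal/mol at B3LYP-D3(BJ)/def2-SVP and 27.4 kcal/mol at ωB97M-V/def2-TZVP: it moves by +6.5 kcal/mol. Over 82 steps of the class, computed alike, that change has a median of +5.3 kcal/mol; its middle eight tenths run from +3.5 kcal/mol to +8.0 kcal/mol: this step lies inside that span. In eight of ten or more of these steps the class's median, added to the barrier at B3LYP-D3(BJ)/def2-SVP, gave the barrier at ωB97M-V/def2-TZVP to within 2.7 kcal/mol: on a next step of the class computed alike allow for that much. On this step itself 20.9 kcal/mol with the median added gives 26.2 kcal/mol, 1.2 kcal/mol from the 27.4 kcal/mol at ωB97M-V/def2-TZVP: within that allowance; taken as it is, the barrier at B3LYP-D3(BJ)/def2-SVP misses that at ωB97M-V/def2-TZVP by 6.5 kcal/mol; this step is one of the 82 steps counted.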